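`[N:5]1(C(=O)c2c(c(n(-c3c(Cl)cccc3)c2CC1)-c1ccc(Cl)cc1)C)[N:4]1[CH2:3][CH2:7][CH2:1][CH2:2][CH2:6]1`

A pyrrole ring shares a carbon-carbon bond with a lactam ring, and the lactam nitrogen, N5, is bonded to N4 of a piperidine ring: `[N:5]1(C(=O)c2c(c(n(-c3c(Cl)cccc3)c2CC1)-c1ccc(Cl)cc1)C)[N:4]1[CH2:3][CH2:7][CH2:1][CH2:2][CH2:6]1`. The pyrrole nitrogen carries a phenyl ring with chlorine beside its point of attachment, the neighbouring pyrrole carbon carries a phenyl ring with chlorine opposite its point of attachment, and the carbon after that carries a methyl group. The moving atoms run N4-C3-C7-C1-C2-C6, with C6 bonded back to N4. What happens here is a piperidine ring moving out of its chair. N5 on N4 is equatorial in the starting chair. Carbons C1, C2, C3, C6 and C7 each carry hydrogens alone. OrbMol v2 (a neural network potential) gave both geometries and energies.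

The forecaster began from a saturated ring with a single nitrogen and took the ordinary inversion of cyclohexane as the baseline, reasoning that leaving the chair forced one end into a half-chair, eclipsed several ring bonds and set most of the barrier through torsional strain. With only hydrogens on the ring carbons, it saw no axial substituent whose release could ease that strain, and it kept the barrier near the parent value. N4 was judged a mild help, as torsions about carbon-nitrogen bonds were softer, a lone pair in place of a hydrogen removed eclipsing contacts, and the nitrogen pyramid could flatten a little along the way. N5 was thought comfortable at the start, with the N4-N5 bond free to rotate and the lactam carbonyl able to avoid the ring hydrogens. In the twist form the forecaster placed N5 at a pseudo-equatorial site with slightly more contact with the hydrogens on C3 and C6, a cost it considered minor and perhaps partly repaid by relaxed lone pair repulsion. The distant aryl-bearing pyrrole was dismissed as a spectator. From these reasons it forecast a barrier just under that of the all-carbon ring and a twist-boat lying some way above the chair.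

The calculation took the chair as its start and followed the ring to the next minimum. The potential stands in for ωB97M-V/def2-TZVPD. From the chair the ring passes to a boat-like form. Counting starts at the starting form, with gas-phase electronic energy. The path crosses a saddle point 9.8 kcal/mol above the start. The path was followed from a single starting conformer. For the barrier the guess stood at 10.3 kcal/mol, 0.5 kcal/mol too high. The second minimum sits 7.7 kcal/mol above the first. The path also carries a return barrier of 2.1 kcal/mol. The guess for the end minus the start, 5.4 kcal/mol, turned out 2.3 kcal/mol too low. The geometry can be followed at N4 and across the whole ring. The sum of the three bond angles at N4 is about 340° in the chair, 347° at the top of the barrier and about 345° in the boat-like form. At the top of the barrier the ring's puckering amplitude comes to 0.58 Å; it is 0.58 Å in the chair and 0.69 Å in the boat-like form. This is the first leg of a ring inversion; the way on to the other chair was not computed.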